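The reaction as drawn is `[c:2]1c(N(C(=O)CCl)C[CH:7]=[CH2:8])c(Cc2c3ccccc3ccc2)c(cc1C(Nc1cccnc1Cl)=O)C(F)(F)F>>c12N(C[CH:7][CH2:8][c:2]2c(cc(c1Cc1c2ccccc2ccc1)C(F)(F)F)C(Nc1c(Cl)nccc1)=O)C(=O)CCl`. C2 is the ring carbon that carries the unpaired electron. One of its ring neighbours bears the amide carbonyl group, whose nitrogen is joined to a chloropyridine ring, and the other bears a tertiary amide nitrogen. That nitrogen carries a chloroacetyl group and the allyl group. In the allyl group, C8 is the terminal methylene carbon and C7 is the carbon with one hydrogen, joined to the methylene group on nitrogen. Next to the nitrogen-bearing ring carbon stands the carbon with the naphthylmethyl group, and beyond it the carbon with the trifluoromethyl group. Comparing the two drawn structures, C8-C2 forms and C8-C7 turns into a single bond, and the unpaired electron appears on C7. This is a six-membered ring closure by an aryl radical onto an allyl group.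

How far apart are C8 and C2 in the transition state, and how far has the double bond stretched there? The double bond of the allyl group appears in the drawn reactant geometry as C8-C7 at 1.32 Å at the start of the path. The optimised saddle point has C8-C2 measuring 2.33 Å in the transition structure, alongside C8-C7 at 1.35 Å at the saddle point. The closed ring carries a C8-C2 length of 1.52 Å at the path's end and C8-C7 at 1.49 Å at the end of the path.

What do these geometries cost in energy? For the energies, values are gas-phase electronic energy, counted from the minimum on the reactant side. Geometries and energies come from the neural network potential OrbMol v2. How high is the climb to the saddle point? The calculation yields a barrier that comes to 3.6 kcal/mol. And what separates the two sides of the step? They are linked by a reaction energy of -35.1 kcal/mol between the path's two minima. A single initial conformer lies behind the barrier. The potential was fitted to ωB97M-V in def2-TZVPD.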